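What becomes of this alcohol in the step, and which bonds change? Start from the drawing, `C[C@:4](C#N)([C:8]#[CH:3])[OH:6]>>C[C:4](C#N)=[C:8]=[CH:3][OH:6]`, and from the groups on the reacting atoms. C4 has four neighbours: a methyl group, a cyano group, the hydroxyl oxygen O6 and the alkyne carbon C8. C8 carries no hydrogen and links C4 to C3, the end of the alkyne, and C3 carries one hydrogen. The steps of one class all share one pattern of changing bonds between the same elements; in this step a carbon-oxygen bond forms, a carbon-oxygen bond breaks, a carbon-carbon single bond becomes a double bond and a carbon-carbon triple bond becomes a double bond; the members are steps that start from one molecule, taken from two public data sets and computed anew. For the class it counts which bonds change and which of them share an atom, nothing else in the molecule; no member has more than 8 non-hydrogen atoms. The reacting atoms are the row of carbons C4, C8 and C3, and O6 on C4. The starting molecule is a single alcohol with a terminal alkyne, and O6 is the one reacting atom that changes its neighbour. C4-O6 breaks and O6-C3 forms. In the same step C8-C3, a triple bond as drawn, drops to a double bond, and C4-C8, a single bond as drawn, rises to a double bond. At the saddle point C4, C8, C3 and O6 form a ring of four atoms. The product is an allene, with two double bonds meeting at C8: C4 now bears the methyl and cyano groups alone, and C3 bears the hydroxyl group and its hydrogen. B3LYP-D3(BJ)/def2-SVP, gas phase, for energies, geometries and harmonic frequencies alike; in this class one molecule passes through the saddle point, and both barriers count from the minimum at the reactant end of the path. The energy that vibrations keep at absolute zero, the zero-point energy, differs between starting point and saddle point: that difference is added to the electronic barrier. -1.5 kcal/mol: that is the correction of this step, whose barrier is 64.3 kcal/mol in electronic energy and 62.8 kcal/mol with zero-point energy. Over 33 counted steps of the class: a median correction of -1.7 kcal/mol, -2.1 kcal/mol to -1.5 kcal/mol for four in five; this step's correction lies at the upper end of that range. The rule to carry over: electronic barrier less 1.7 kcal/mol gives the barrier with zero-point energy, within 0.4 kcal/mol for at least four in five counted steps. 64.3 kcal/mol less 1.7 kcal/mol leaves 62.6 kcal/mol; computed: 62.8 kcal/mol; the gap, 0.2 kcal/mol, lies inside the margin.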